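The question is what barrier and what reaction energy each level of theory gives for the step below on one set of optimised structures, and how far each barrier stands from the value at the level of those structures.

The step is `CO[c:8]1[cH:6][cH:3]o[cH:9]1.FC(F)C[CH:1]=[O:7]>>CO[C:8]1=[CH:6][C@@H:3]2O[C@H:9]1[O:7][C@H:1]2CC(F)F`. In the furan ring of `CO[c:8]1[cH:6][cH:3]o[cH:9]1`, C8 carries the methoxy group, and its two ring neighbours are C6 and C9. C9 is a reacting carbon: it carries a hydrogen, it is bonded to the ring oxygen, and the methoxy group therefore sits on the atom next to it. C3 is the other reacting carbon of the ring. It also carries a hydrogen and is bonded to the ring oxygen, and its carbon neighbour C6 carries a hydrogen too. In `[O:7]=[CH:1]CC(F)F` the aldehyde carbon C1 holds a hydrogen and a methylene group that leads on to a difluoromethyl end, and O7 is its doubly bonded oxygen.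

Two bonds form, C3-C1 and C9-O7. C1-O7, C3-C6 and C8-C9 drop to single bonds, and C6-C8 rises to a double bond. As drawn, from left to right, this step is a hetero-Diels-Alder reaction of a diene with a heterodienophile.

The saddle point and the minima on both sides were optimised at B3LYP-D3(BJ)/def2-SVP, and every other level here is a single point on those geometries. At the saddle point the reacting atoms form a ring of six atoms, and its shape is exo. How high is the barrier at the level of the geometries? What do the two other levels give? How far does each of them stand from that first value?

For what comes now, unless the sentence names something else, read every energy as electronic energy at B3LYP-D3(BJ)/def2-SVP in the gas phase and every barrier as measured from the separated molecules. For this saddle point the calculation gives a barrier of 20.5 kcal/mol in electronic energy above the separated molecules at B3LYP-D3(BJ)/def2-SVP in the gas phase. The second level brings a barrier of 25.1 kcal/mol in electronic energy above the separated molecules at B3LYP/6-31G(d)//B3LYP-D3(BJ)/def2-SVP in the gas phase. The third level yields a barrier of 18.9 kcal/mol in electronic energy above the separated molecules at B3LYP-D3(BJ)/6-31G(d)//B3LYP-D3(BJ)/def2-SVP in the gas phase.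

Now the reaction energies, in the same order of levels. The product side stands at a -2.5 kcal/mol reaction energy in electronic energy between the separate, relaxed molecules of the two sides at B3LYP-D3(BJ)/def2-SVP in the gas phase. Next comes a 1.1 kcal/mol reaction energy in electronic energy between the separate, relaxed molecules of the two sides at B3LYP/6-31G(d)//B3LYP-D3(BJ)/def2-SVP in the gas phase. The third entry is a -4.9 kcal/mol reaction energy in electronic energy between the separate, relaxed molecules of the two sides at B3LYP-D3(BJ)/6-31G(d)//B3LYP-D3(BJ)/def2-SVP in the gas phase.

That leaves the shifts of the barrier against the level of the geometries, again in the same order. Set against B3LYP-D3(BJ)/def2-SVP, B3LYP/6-31G(d)//B3LYP-D3(BJ)/def2-SVP raises the barrier, counted from the separated molecules, by 4.6 kcal/mol; both barriers are in electronic energy in the gas phase. Set against B3LYP-D3(BJ)/def2-SVP, B3LYP-D3(BJ)/6-31G(d)//B3LYP-D3(BJ)/def2-SVP lowers the barrier, counted from the separated molecules, by 1.6 kcal/mol; both barriers are in electronic energy in the gas phase.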